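Notes for later, starting from what is drawn. In `C/[N+:9]([O-:3])=[CH:7]/c1ccccc1Cl`, C7 carries a hydrogen and an ortho-chlorophenyl ring and is double-bonded to N9. N9 holds the positive charge, a methyl group and O3, which holds the negative charge. In `c1coc([C:6]#[CH:1])n1`, C1 is the terminal alkyne carbon with its hydrogen, and C6 carries an oxazole ring through the ring carbon between oxygen and nitrogen. The reaction as drawn is `C/[N+:9]([O-:3])=[CH:7]/c1ccccc1Cl.c1coc([C:6]#[CH:1])n1>>C[N:9]1[O:3][C:6](c2ncco2)=[CH:1][C@H:7]1c1ccccc1Cl`.

As drawn, from left to right, this step is a 1,3-dipolar cycloaddition of a nitrone to an alkyne.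

C7-C1 and O3-C6 are the new bonds, so a ring of five atoms closes, made up of C7, N9, O3, C6 and C1. C7-N9 drops to a single bond, and the double bond of the product sits at C1-C6.

A blind forecast came first. The forecaster reasoned that the stiffer pi system of the alkyne would make this step slower than the matching alkene reaction. It reasoned that the double bond held inside the new ring would add to the cost. The ortho-chlorophenyl ring on C7 was expected to twist partly out of conjugation and raise the transition state slightly. The forecaster thought the oxazole ring on C6 would lower the alkyne's lowest unoccupied orbital and offset part of that cost. For the whole step, the forecaster reasoned that trading two pi bonds for two sigma bonds would release a great deal of energy. It reasoned that the lost nitrone conjugation and the price of closing the ring would temper that gain.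

Now the calculation. Here the level is ωB97M-V/def2-TZVP//B3LYP-D3(BJ)/def2-SVP in the gas phase, energies are told in electronic energy and a barrier is measured from the separated molecules, save where something else is named. The saddle point stands at a barrier of 12.9 kcal/mol at ωB97M-V/def2-TZVP//B3LYP-D3(BJ)/def2-SVP in the gas phase, in electronic energy, above the separated molecules. The blind forecast of 16.0 kcal/mol for the barrier in electronic energy above the separated molecules at ωB97M-V/def2-TZVP//B3LYP-D3(BJ)/def2-SVP in the gas phase was 3.1 kcal/mol too high.

That is the bare electronic number, and other kinds of energy sit beside it. Zero-point energy is the vibrational energy that every molecule keeps even at absolute zero. Including it, the climb comes to a barrier of 13.4 kcal/mol at ωB97M-V/def2-TZVP//B3LYP-D3(BJ)/def2-SVP in the gas phase, in electronic energy with zero-point energy, above the separated molecules. At B3LYP-D3(BJ)/def2-SVP in the gas phase, electronic energy with zero-point energy in place of electronic energy moves the barrier, counted from the separated molecules, by 0.5 kcal/mol: the two values count as about the same. Enthalpy is next, with a barrier of 13.2 kcal/mol at ωB97M-V/def2-TZVP//B3LYP-D3(BJ)/def2-SVP in the gas phase, in enthalpy, above the separated molecules. At B3LYP-D3(BJ)/def2-SVP in the gas phase, enthalpy in place of electronic energy moves the barrier, counted from the separated molecules, by 0.3 kcal/mol: the two values count as about the same.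

Free energy comes after that, and the saddle point stands at a barrier of 25.8 kcal/mol at ωB97M-V/def2-TZVP//B3LYP-D3(BJ)/def2-SVP in the gas phase, in free energy (harmonic, 1 atm), above the separated molecules. At B3LYP-D3(BJ)/def2-SVP in the gas phase, free energy (harmonic, 1 atm) in place of electronic energy raises the barrier, counted from the separated molecules, by 12.9 kcal/mol. The treatment of low modes is the next switch, and it gives a barrier of 27.2 kcal/mol at ωB97M-V/def2-TZVP//B3LYP-D3(BJ)/def2-SVP in the gas phase, in free energy (low modes after Grimme, 1 atm), above the separated molecules. At B3LYP-D3(BJ)/def2-SVP in the gas phase, free energy (low modes after Grimme, 1 atm) in place of electronic energy raises the barrier, counted from the separated molecules, by 14.3 kcal/mol. A change of standard state gives a barrier of 23.9 kcal/mol at ωB97M-V/def2-TZVP//B3LYP-D3(BJ)/def2-SVP in the gas phase, in free energy (harmonic, 1 M), above the separated molecules. Both switches at once give a barrier of 25.3 kcal/mol at ωB97M-V/def2-TZVP//B3LYP-D3(BJ)/def2-SVP in the gas phase, in free energy (low modes after Grimme, 1 M), above the separated molecules.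

Then the same geometries under other methods. With the saddle point and the minima on both sides kept as optimised at B3LYP-D3(BJ)/def2-SVP, the barrier in electronic energy above the separated molecules in the gas phase comes to 8.8 kcal/mol at B3LYP-D3(BJ)/def2-SVP, 13.6 kcal/mol at B3LYP-D3(BJ)/def2-TZVP, 15.3 kcal/mol at M06-2X/def2-TZVP, 10.9 kcal/mol at ωB97X-D/def2-SVP and 12.9 kcal/mol at ωB97M-V/def2-TZVP. Taken one at a time, from B3LYP-D3(BJ)/def2-SVP to B3LYP-D3(BJ)/def2-TZVP//B3LYP-D3(BJ)/def2-SVP the barrier, counted from the separated molecules, rises by 4.8 kcal/mol; both barriers are in electronic energy in the gas phase. Next, from B3LYP-D3(BJ)/def2-SVP to M06-2X/def2-TZVP//B3LYP-D3(BJ)/def2-SVP the barrier, counted from the separated molecules, rises by 6.5 kcal/mol; both barriers are in electronic energy in the gas phase. Last, from B3LYP-D3(BJ)/def2-SVP to ωB97X-D/def2-SVP//B3LYP-D3(BJ)/def2-SVP the barrier, counted from the separated molecules, rises by 2.1 kcal/mol; both barriers are in electronic energy in the gas phase.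

Now where the step leads. The step has a -42.6 kcal/mol reaction energy at ωB97M-V/def2-TZVP//B3LYP-D3(BJ)/def2-SVP in the gas phase, in electronic energy, between the minima at the two ends of the path. It also has a -35.6 kcal/mol reaction energy at B3LYP-D3(BJ)/def2-SVP in the gas phase, in electronic energy, between the minima at the two ends of the path. The separated molecules show a -50.3 kcal/mol reaction energy at ωB97M-V/def2-TZVP//B3LYP-D3(BJ)/def2-SVP in the gas phase, in electronic energy, between the separate, relaxed molecules of the two sides. The blind forecast of -32.0 kcal/mol for the reaction energy in electronic energy between the separate, relaxed molecules of the two sides at ωB97M-V/def2-TZVP//B3LYP-D3(BJ)/def2-SVP in the gas phase was 18.3 kcal/mol too high.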